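A: Start with `NC(N)[C:5]12[O:4]C[CH:3]1[O:2]2` as drawn. C5 carries the diaminomethyl group and both ring oxygens, O2 and O4. C3 is a ring carbon with one hydrogen, joined to C5, to O2 and to the methylene carbon. C3, C5 and O2 make a three-membered ring. C5, O4, the methylene carbon and C3 make a four-membered ring. The two rings share the carbon-carbon bond that joins C3 to C5.

B: And the product?

A: It is `NC(N)[C:5](=[O:2])[CH:3]1C[O:4]1`. C5 is now a ketone carbon with O2 as its carbonyl oxygen, still bearing the diaminomethyl group. O4 sits in a new three-membered ring with C3 and the methylene carbon.

B: Give me the bonds one at a time.

A: C3-O4 forms. C3-O2 breaks. C5-O4 breaks. C5-O2 rises to a double bond. The reacting atoms C3, O2, C5 and O4 form a ring of four atoms at the saddle point.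

B: What would one expect from the drawings alone?

A: The forecaster reasoned that C3-O2 should be the weakest link and should stretch first. It reasoned that C3 would then take on positive character, and that O4 would move across from C5 only once that had happened. The forecaster therefore expected C3-O2 to change before C5-O4, and it pictured two recognisable stages over a single saddle point.

B: And the position of the saddle point, and its height?

A: The forecaster thought the release of energy would pull the saddle point toward the reactant side. It thought the cost of parting carbon from oxygen would push it back, and it guessed a central one. The forecaster judged such a cleavage to be costly in the absence of a medium, and its barrier guess was made with that in mind.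

B: Conventions, then the path.

A: On the energies, barriers are counted from the minimum at the reactant end of the path; unless something else is named they are given in electronic energy, in the gas phase, at B3LYP-D3(BJ)/def2-SVP. For the bonds, bond orders are Wiberg bond orders in the IAO basis.

B: Where do the three changing bonds stand at the start of the stretch?

A: 1% into the stretch of the path in which the bonds change, the electronic energy at B3LYP-D3(BJ)/def2-SVP in the gas phase stands at 12.6 kcal/mol above the minimum at the reactant end of the path; C3-O4 is 2.09 Å long (bond order 0.04), C3-O2 is 1.63 Å long (0.85), C5-O4 is 1.45 Å long (0.89).

B: Next I want to look at O4 between its two carbons, near the middle of the stretch.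

A: 50% into that stretch the energy stands at 43.5 kcal/mol; C3-O4 is 1.98 Å long (bond order 0.34), C3-O2 is 2.18 Å long (0.33), C5-O4 is 1.78 Å long (0.42).

B: Where along that stretch does the saddle point fall?

A: The transition state comes at 45% of the stretch of the path in which the bonds change. On its position, the blind forecast that the transition state would be central holds: judged by how far the bond changes have come, the transition state is central.

B: How high is it?

A: The top of the path corresponds to a 44.2 kcal/mol barrier in electronic energy above the minimum at the reactant end of the path at B3LYP-D3(BJ)/def2-SVP in the gas phase. A single-point energy on the same geometries yields a 50.6 kcal/mol barrier in electronic energy above the minimum at the reactant end of the path at ωB97M-V/def2-TZVP//B3LYP-D3(BJ)/def2-SVP in the gas phase. Concerning the height, the blind forecast of 28.0 kcal/mol for the barrier in electronic energy above the minimum at the reactant end of the path at B3LYP-D3(BJ)/def2-SVP in the gas phase lies 16.2 kcal/mol under the calculated value.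

B: Which of the two bonds at C3 goes ahead of the other?

A: Along the path C3-O4 lags behind C3-O2.

B: And the two bonds that break?

A: The blind forecast that C3-O2 would change before C5-O4 along the path has the numbers leaning in its favour: they put C3-O2 ahead, though not by enough on every measure for a firm call.

B: Then the shape of the path remains.

A: As to that shape, the forecast that the path would run in two stages does not hold: along the path the bonds change in one stage.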